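The question is how high the barrier of the step below lies, how long its two forming bonds are at the transition state, and what that transition state looks like.

The forecaster could see the structures, the bonds that change, the level and the medium, and it could see no number of the calculation. The step as drawn is `CC(=O)[C:3](C)=[N+:6]=[N-:9].N#CC[C:1]#[CH:4]>>CC(=O)[C@@:3]1(C)[N:6]=[N:9][CH:4]=[C:1]1CC#N`. As drawn, from left to right, this step is a 1,3-dipolar cycloaddition of a diazo compound to an alkyne. Partner A is `CC(=O)[C:3](C)=[N+:6]=[N-:9]`, which bears C3, N6 and N9, and partner B is `[CH:4]#[C:1]CC#N`, which bears C1 and C4.

In partner A, C3 carries a methyl group and an acetyl group and is joined to N6, and N6 is joined to the terminal N9. In partner B, C4 is the terminal alkyne carbon with its hydrogen, and C1 carries the cyanomethyl group. C3-C1 and N9-C4 form. C3-N6 drops to a single bond and C1-C4 drops to a double bond. In the drawn product, C3, N6, N9, C4 and C1 make a ring of five atoms. C3 then bears four substituents: methyl, acetyl, N6 and C1. The cyano group stays outside the ring on its methylene end, and the hydrogen on C4 stays on the ring. The path studied is the s-trans one, with the carbonyl oxygen on the side of its bond to C3 away from the double bond C3-N6.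

From these structures the forecaster reasoned that the cyanomethyl group would activate the alkyne only weakly. It reasoned that this group would withdraw inductively and would not be conjugated with the triple bond. The forecaster expected a poorly polarized alkyne and a diazo partner stabilized by its carbonyl. Joining two molecules should add a penalty in free energy. From these points the forecaster inferred a figure for the barrier. The forecaster reasoned that C3-C1 would remain the longer forming bond because methyl and acetyl both sat on C3. It mistook N9 for the most nucleophilic site, which in a diazo compound is the carbon, here C3, and argued that C4 would be the most accessible alkyne carbon. The forecaster expected N9-C4 to be the shorter bond for that reason. Bond formation at the saddle point should be limited, and the forecaster expected an early transition state.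

Take the saddle point itself. Its optimised structure has a single imaginary frequency of 469i cm-1. The carbon-carbon contact stands there as C3-C1 at 2.29 Å at the transition state. The forecast of 2.35 Å for C3-C1 proved 0.06 Å too long, which counts as a hit. On the product side the same bond appears as C3-C1 at 1.51 Å at the product end of the path. The new bond to nitrogen shows N9-C4 at 2.18 Å at the transition state. The forecast of 2.22 Å for N9-C4 proved 0.04 Å too long, which counts as a hit. Its product value is N9-C4 at 1.42 Å at the product end of the path.

For the next point, by bond order is meant the Wiberg bond order in the IAO basis, by charge the IAO charge, at B3LYP-D3(BJ)/def2-SVP. How far have the two bonds come? The saddle point carries a bond order of 0.28 for C3-C1 at the transition state and a bond order of 0.32 for N9-C4. C3-C1 stands at 28% of its change in bond order, and N9-C4 stands at 29% of its change in bond order. The two forming bonds have made 28% of their change in bond order on average. The blind forecast that the transition state would be early holds: the transition state is early.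

Of the bonds already present, the saddle point has a bond order of 1.24 for C3-N6 at the transition state, a bond order of 2.52 for C1-C4 and a bond order of 2.27 for N6-N9. Between the two molecules, partner A has given up 0.09 e of charge at the transition state, and partner B has taken up 0.09 e of charge at the transition state. On the orbital side, the gap from the HOMO of partner B to the LUMO of partner A at B3LYP-D3(BJ)/def2-SVP, 6.1 eV, is smaller than the gap from the HOMO of partner A to the LUMO of partner B at B3LYP-D3(BJ)/def2-SVP, 6.5 eV.

The remaining item is the energy. Unless something else is named, an energy here is a free energy (low modes after Grimme, 1 M) at ωB97M-V/def2-TZVP on geometries from B3LYP-D3(BJ)/def2-SVP in the gas phase and a barrier is counted from the separated molecules. For the electronic energy of the saddle point, the 20.5 kcal/mol of electronic energy to distort partner A, the 11.8 kcal/mol of electronic energy to distort partner B and the electronic interaction energy of -21.2 kcal/mol between them add up to the barrier of 11.1 kcal/mol in electronic energy above the separated molecules at B3LYP-D3(BJ)/def2-SVP in the gas phase. The whole step comes out with a reaction energy that comes to -35.6 kcal/mol between the separate, relaxed molecules of the two sides, in free energy (low modes after Grimme, 1 M) at ωB97M-V/def2-TZVP//B3LYP-D3(BJ)/def2-SVP in the gas phase. Across the levels tried, with the saddle point and the minima on both sides kept as optimised at B3LYP-D3(BJ)/def2-SVP, the barrier in free energy (low modes after Grimme, 1 M) above the separated molecules in the gas phase comes to 24.2 kcal/mol at B3LYP-D3(BJ)/def2-SVP, 22.7 kcal/mol at B3LYP-D3(BJ)/6-31G(d), 27.9 kcal/mol at M06-2X/6-311+G(d,p), 31.0 kcal/mol at ωB97X-D/def2-TZVP and 28.4 kcal/mol at ωB97M-V/def2-TZVP. The blind forecast of 27.0 kcal/mol for the barrier in free energy (low modes after Grimme, 1 M) above the separated molecules at ωB97M-V/def2-TZVP//B3LYP-D3(BJ)/def2-SVP in the gas phase proved 1.4 kcal/mol too low, which counts as a hit.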